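What do the drawn structures say before any energy is asked for? In `N#C[c:9]1[cH:8][cH:2]o[cH:1]1` the ring is five-membered, with one oxygen between C1 and C2. The cyano group stands on C9, which is joined to C1 on one side and to C8 on the other. In `O=C[CH:5]=[CH2:4]` the aldehyde group stands on C5, and C4 is a methylene end. The product `N#C[C:9]1=[CH:8][C@H:2]2O[C@@H:1]1[C@H:5](C=O)[CH2:4]2` keeps the oxygen as a bridge between C1 and C2.

Which bonds have to change? C2-C4 forms and C1-C5 forms. C8-C9 rises to a double bond, while C4-C5 drops to a single bond. At the saddle point the reacting atoms form a ring of six atoms, and the approach treated is the exo one with the aldehyde s-cis.

What would one guess from this alone? The forecaster reasoned that the furan ring must give up its cyclic stabilisation as C1 and C2 become tetrahedral, and that this should make the climb harder. It reasoned that the cyano group and the aldehyde both draw electron density, so that the match between the partners would be weakened. The forecaster expected a rather demanding cycloaddition on both counts. For the reaction energy the forecaster thought that the stabilisation given up and the new single bonds would roughly balance, so that the step should release only a mild amount of energy.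

A barrier is a number only once its conventions are fixed: the level is ωB97M-V/def2-TZVP//B3LYP-D3(BJ)/def2-SVP in the gas phase and the energies are given in electronic energy, unless something else is named; a barrier is counted from the separated molecules. With that settled, the saddle point has a barrier in electronic energy above the separated molecules at ωB97M-V/def2-TZVP//B3LYP-D3(BJ)/def2-SVP in the gas phase that comes to 20.3 kcal/mol. The blind forecast of 22.0 kcal/mol for the barrier in electronic energy above the separated molecules at ωB97M-V/def2-TZVP//B3LYP-D3(BJ)/def2-SVP in the gas phase came out 1.7 kcal/mol too high, which counts as a hit. The product side is answered by a -12.7 kcal/mol reaction energy in electronic energy between the separate, relaxed molecules of the two sides at ωB97M-V/def2-TZVP//B3LYP-D3(BJ)/def2-SVP in the gas phase. On that energy, the blind forecast of -8.0 kcal/mol for the reaction energy in electronic energy between the separate, relaxed molecules of the two sides at ωB97M-V/def2-TZVP//B3LYP-D3(BJ)/def2-SVP in the gas phase came out 4.7 kcal/mol too high.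

From where else can the count start? The two partners form a complex on the way in, and from there the calculation finds a barrier in electronic energy above the complex of the two partners at ωB97M-V/def2-TZVP//B3LYP-D3(BJ)/def2-SVP in the gas phase that comes to 24.5 kcal/mol. At the level of the geometry itself, counted from the complex of the two partners the barrier in electronic energy at B3LYP-D3(BJ)/def2-SVP in the gas phase is 6.3 kcal/mol higher than counted from the separated molecules. Keep basis-set superposition in mind: with a double-zeta basis, partners that sit close use each other's basis functions, so the complex and the saddle point both come out a few kcal/mol too low relative to the separated molecules.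

How does the number answer to the level, with the geometries left alone? Side by side, with the saddle point and the minima on both sides kept as optimised at B3LYP-D3(BJ)/def2-SVP, the barrier in electronic energy above the separated molecules in the gas phase comes to 16.4 kcal/mol at B3LYP-D3(BJ)/def2-SVP, 23.4 kcal/mol at B3LYP/6-31G(d), 18.1 kcal/mol at M06-2X/6-311+G(d,p) and 20.3 kcal/mol at ωB97M-V/def2-TZVP. Taken one at a time, set against B3LYP-D3(BJ)/def2-SVP, B3LYP/6-31G(d)//B3LYP-D3(BJ)/def2-SVP raises the barrier, counted from the separated molecules, by 7.0 kcal/mol, both in electronic energy in the gas phase. For the other functional, set against B3LYP-D3(BJ)/def2-SVP, M06-2X/6-311+G(d,p)//B3LYP-D3(BJ)/def2-SVP raises the barrier, counted from the separated molecules, by 1.7 kcal/mol, both in electronic energy in the gas phase.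

What does a surrounding medium do to it? For acetonitrile in one continuum model, going from the gas phase to a conductor-like polarizable continuum model of acetonitrile at B3LYP-D3(BJ)/def2-SVP, in electronic energy, moves the barrier, counted from the separated molecules, by 0.6 kcal/mol, which counts as about the same. In the second model of that solvent, going from the gas phase to the SMD (solvation model based on density) continuum model of acetonitrile at B3LYP-D3(BJ)/def2-SVP, in electronic energy, lowers the barrier, counted from the separated molecules, by 1.4 kcal/mol. For toluene, going from the gas phase to a conductor-like polarizable continuum model of toluene at B3LYP-D3(BJ)/def2-SVP, in electronic energy, moves the barrier, counted from the separated molecules, by 0.3 kcal/mol, which counts as about the same. Finally, going from the gas phase to the SMD (solvation model based on density) continuum model of toluene at B3LYP-D3(BJ)/def2-SVP, in electronic energy, moves the barrier, counted from the separated molecules, by 0.5 kcal/mol, which counts as about the same.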